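The bonds to account for in `C[C:5]([CH3:8])=[CH:1]/[CH:6]=[N:4]/c1ccccc1>>C[C:5](=[CH2:8])/[CH:1]=[CH:6]\[NH:4]c1ccccc1`: H8-N4 is made and H8-C8 is broken. As drawn, from left to right, this step is a [1,5] sigmatropic shift of hydrogen from a methyl group, cis to the imine carbon and facing the lone pair of nitrogen, to the nitrogen of a 1-azadiene, giving a dienamine. The reactant `C[C:5]([CH3:8])=[CH:1]/[CH:6]=[N:4]/c1ccccc1` is an imine with a phenyl ring on N4. C5 carries two methyl groups, and one of them is C8, which bears H8 and two other hydrogens. C5 is double-bonded to C1. C1 bears one hydrogen and is joined to C6, which also bears one hydrogen. C6 is double-bonded to N4, and N4 has a lone pair and no hydrogen. The chain of heavy atoms between the two ends of the shift reads C8, C5, C1, C6, N4: five atoms, with H8 leaving one end and arriving at the other. Along that chain, C8-C5 rises to a double bond, C5-C1 drops to a single bond, C1-C6 rises to a double bond and C6-N4 drops to a single bond. In the product `[CH2:8]=[C:5](C)/[CH:1]=[CH:6]\[NH:4]c1ccccc1`, N4 now bears the former H8 beside the phenyl ring, C8 is a methylene end, and C5 and N4 stand cis across C1-C6. Electronic energies in the gas phase, barriers from the reactant at its lowest located minimum; both levels on geometries from B3LYP-D3(BJ)/def2-SVP. This step's barrier reads 25.7 kcal/mol at B3LYP/def2-SVP and 25.1 kcal/mol at B3LYP-D3(BJ)/def2-SVP, a move by -0.6 kcal/mol. In its class the 193 steps computed alike have a median move of -0.7 kcal/mol; eight of ten of those steps lie between -1.4 kcal/mol and -0.4 kcal/mol: this step lies inside that span. The class's median added to the barrier at B3LYP/def2-SVP estimates the barrier at B3LYP-D3(BJ)/def2-SVP for a next step computed alike, 0.7 kcal/mol being the allowance: eight of ten or more of the counted steps lay inside. This step's own barriers, 25.7 kcal/mol at B3LYP/def2-SVP and 25.1 kcal/mol at B3LYP-D3(BJ)/def2-SVP, differ by 0.6 kcal/mol; counting the median in, the sum is 25.0 kcal/mol, the distance 0.1 kcal/mol: within the allowance. This step belongs to the 193 steps counted.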